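Both reactions start from the same molecule, `FC(F)(F)[C:9]#[N+:1][S-:3]`, and in both its C9 and S3 ends add across a carbon-nitrogen double bond. The trifluoromethyl member is drawn in full: `FC(F)(F)[C:9]#[N+:1][S-:3].FC(F)(F)[N:8]=[CH2:5]>>FC(F)(F)[C:9]1=[N:1][S:3][CH2:5][N:8]1C(F)(F)F`. Two bonds form, C9-N8 and S3-C5, while C9-N1 drops to a double bond and N8-C5 drops to a single bond. The product of this member, `FC(F)(F)C1=NSCN1C(F)(F)F`, holds a five-membered ring, and its cyanomethyl counterpart, `N#CCN1CSN=C1C(F)(F)F`, holds one as well.

What differs is the group on N8: a trifluoromethyl group in one member, and a cyanomethyl group in the other, whose partner is `N#CC[N:8]=[CH2:5]`. N8 gains a bond in this step, and the varied group stands directly on that atom. How high is the barrier with each group? Does the bond forming at N8 respond to the exchange, and does the bond forming at C5, one atom removed from N8? What charge does N8 carry in each case?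

What follows is electronic energy at ωB97M-V/def2-TZVP on geometries from B3LYP-D3(BJ)/def2-SVP in the gas phase wherever nothing else is named, with each barrier counted from the separated molecules. On the barrier, going from the trifluoromethyl member to the cyanomethyl member lowers the barrier in electronic energy above the separated molecules at ωB97M-V/def2-TZVP//B3LYP-D3(BJ)/def2-SVP in the gas phase by 1.2 kcal/mol, from 1.8 kcal/mol to 0.6 kcal/mol.

The transition states come next, and the charges are IAO charges and the bond orders are of Wiberg's kind, in the IAO basis, at B3LYP-D3(BJ)/def2-SVP. For their position on the path, the transition state is early in both members. The group stands on N8, and the bond to ask about now is C9-N8. How far has it come in each member, and what charge has C5 taken up? The two members are about the same in the share of its change in bond order that C9-N8 has made and the charge on C5, all at the transition state.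

The next bond to ask about is S3-C5, which has N8 as a neighbour of one of its atoms. For this bond, the share of its change in bond order that S3-C5 has made at the transition state of the cyanomethyl member, 19%, is smaller than that at the transition state of the trifluoromethyl member, 25%. How do the two new bonds stand against each other? At the transition state of the trifluoromethyl member, C9-N8 and S3-C5 are about equally far along.

The atom that bears the varied group is the next place to look. The charge on N8 at the transition state of the trifluoromethyl member, -0.29 e, is more negative than that at the transition state of the cyanomethyl member, -0.23 e. The two ends of the molecule common to both reactions carry charges as well. The trifluoromethyl member has C9 with a charge of 0.10 e at the transition state of the trifluoromethyl member and S3 with a charge of 0.01 e. The cyanomethyl member has C9 with a charge of 0.08 e at the transition state of the cyanomethyl member and S3 with a charge of -0.01 e.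

The step ends at the ring products, and the reaction energy in electronic energy between the separate, relaxed molecules of the two sides at ωB97M-V/def2-TZVP//B3LYP-D3(BJ)/def2-SVP in the gas phase for the cyanomethyl member, -57.3 kcal/mol, is lower than that for the trifluoromethyl member, -52.8 kcal/mol. The barriers have a second reading on the same geometries: the barrier in electronic energy above the separated molecules at B3LYP-D3(BJ)/def2-SVP in the gas phase for the trifluoromethyl member, -2.5 kcal/mol, is higher than that for the cyanomethyl member, -4.1 kcal/mol.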